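The bonds to be made and broken all sit in this one reaction as drawn: `Fc1ccccc1[C:4]#[N+:6][S-:1].COC(=O)[CH:9]=[CH2:5]>>COC(=O)[C@@H:9]1[S:1][N:6]=[C:4](c2ccccc2F)[CH2:5]1`. Two new bonds are needed, C4-C5 and S1-C9, and they form in the same step. Nothing breaks outright, yet two existing bonds change: C4-N6 drops to a double bond, and C5-C9 drops to a single bond.

Start with what goes into the flask. One partner is a nitrile sulfide, a chain of three atoms hanging off a benzene ring. C4 carries the ring, whose neighbouring position bears the fluorine. C4 is triply bonded to N6, and N6 is singly bonded to S1. As drawn, N6 has the formal plus charge and S1 the formal minus.

The other partner is methyl acrylate. Its carbon-carbon double bond is C5-C9: C5 is the bare methylene end, and C9 carries one hydrogen and the methyl ester group.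

Now join the ends. The two ends of the chain meet the two ends of the double bond, and the drawing says which goes where: C4 pairs with the methylene end C5, and S1 pairs with C9. So the ester group ends up on the carbon next to sulfur, and the fluorinated ring stays on C4, now next to a methylene group.

Walk round the product's ring and you count five atoms: one sulfur, one nitrogen and three carbons. The sulfur-nitrogen bond is there on both sides of the arrow. The ring's one double bond joins carbon and nitrogen, and the product carries no formal charges. C9 is now a stereocentre, drawn as one hand.

No structure was relaxed in a solvent: each number there rests on single points at the gas-phase geometries and is set against the gas phase; energies are electronic, at B3LYP-D3(BJ)/def2-SVP, the barrier counted from the complex of the two partners; 0.5 kcal/mol or less counts as about the same.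

In the calculation, this step has a barrier of 12.2 kcal/mol in the gas phase.

The conductor-like model lowers the barrier by 1.2 kcal/mol in acetonitrile and lowers it by 0.7 kcal/mol in toluene.

SMD lowers the barrier by 1.6 kcal/mol in acetonitrile and lowers it by 0.9 kcal/mol in toluene.

Which of the two continuum models is used, the conductor-like one or SMD, moves the barrier by no more than 0.5 kcal/mol for either solvent.

The charges are IAO charges.

The labelled atoms are C4, N6 and S1 of the three-atom chain and C5 and C9 of the double bond; at them C4-C5 and S1-C9 form, C4-N6 drops to a double bond and C5-C9 drops to a single bond.

At the transition state the labelled atoms bear about as much charge, signs aside, as at the reactant end of the path.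

Of every 100 steps computed alike whose labelled atoms bear about as much charge, signs aside, at the transition state, acetonitrile in the conductor-like model lowers the barrier in 54, leaves it about the same in 33 and raises it in 13: this step is one of the 54 with the lower barrier; in SMD acetonitrile lowers this step's barrier.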